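In `COC(=O)CC[C:4]#[CH:7]` the triple bond joins C4 and C7: C4 bears a two-carbon chain that ends in a methyl ester group, and C7 bears a hydrogen. In `[N-:8]=[N+:3]=[O:2]` the atoms O2, N3 and N8 form a chain of three, with a positive formal charge on N3 and a negative one on N8. The reaction as drawn is `[N-:8]=[N+:3]=[O:2].COC(=O)CC[C:4]#[CH:7]>>COC(=O)CC[c:4]1[n:8][n:3][o:2][cH:7]1`. The step drawn here, read from left to right, is a 1,3-dipolar cycloaddition of nitrous oxide to an alkyne. Two bonds form, O2-C7 and N8-C4, and the new ring holds five atoms: O2, N3, N8, C4 and C7.

From the structures alone, the forecaster reasoned that the alkyl chain would leave C4 and C7 without conjugation or strong polarisation. It thought that the remote ester group would hardly change the reactivity of the triple bond. The forecaster judged the linear partner to be very stable and weakly polarisable, with low-lying frontier orbitals poorly matched to a plain alkyne. That partner would also have to bend considerably at N3 to reach the cyclic transition state. The forecaster concluded that both features would push the barrier up. For the overall change, the forecaster reasoned that two pi bonds would be traded for two sigma bonds and a delocalised ring. It thought that the weak nitrogen-oxygen bond beside the nitrogen-nitrogen bond would take back some of that gain. Repelling lone pairs on neighbouring ring atoms should do the same, and the linear partner would give up considerable stabilisation as well. The forecaster concluded that the step would release energy only moderately.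

What follows is electronic energy at ωB97M-V/def2-TZVP on geometries from B3LYP-D3(BJ)/def2-SVP in the gas phase, with each barrier counted from the separated molecules, wherever nothing else is named. The saddle point carries a barrier of 28.7 kcal/mol above the separated molecules, in electronic energy at ωB97M-V/def2-TZVP//B3LYP-D3(BJ)/def2-SVP in the gas phase. The blind forecast of 31.0 kcal/mol for the barrier in electronic energy above the separated molecules at ωB97M-V/def2-TZVP//B3LYP-D3(BJ)/def2-SVP in the gas phase proved 2.3 kcal/mol too high.

With zero-point energy the saddle point shows a barrier of 29.7 kcal/mol above the separated molecules, in electronic energy with zero-point energy at ωB97M-V/def2-TZVP//B3LYP-D3(BJ)/def2-SVP in the gas phase. The enthalpy scale shows a barrier of 28.9 kcal/mol above the separated molecules, in enthalpy at ωB97M-V/def2-TZVP//B3LYP-D3(BJ)/def2-SVP in the gas phase. Free energy gives a barrier of 40.3 kcal/mol above the separated molecules, in free energy (harmonic, 1 atm) at ωB97M-V/def2-TZVP//B3LYP-D3(BJ)/def2-SVP in the gas phase. With low modes treated after Grimme, the figure is a barrier of 40.9 kcal/mol above the separated molecules, in free energy (low modes after Grimme, 1 atm) at ωB97M-V/def2-TZVP//B3LYP-D3(BJ)/def2-SVP in the gas phase. The standard state of a free energy for dissolved molecules is the fixed reference concentration at which each species is counted, in place of a fixed reference pressure. On that concentration scale the harmonic treatment gives a barrier of 38.4 kcal/mol above the separated molecules, in free energy (harmonic, 1 M) at ωB97M-V/def2-TZVP//B3LYP-D3(BJ)/def2-SVP in the gas phase. The low-mode treatment on the same scale gives a barrier of 39.0 kcal/mol above the separated molecules, in free energy (low modes after Grimme, 1 M) at ωB97M-V/def2-TZVP//B3LYP-D3(BJ)/def2-SVP in the gas phase.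

The geometries can stay while the method changes. One set of structures, the saddle point and the minima on both sides as optimised at B3LYP-D3(BJ)/def2-SVP, gives a barrier in electronic energy above the separated molecules in the gas phase of 23.2 kcal/mol at B3LYP-D3(BJ)/def2-SVP, 26.1 kcal/mol at B3LYP/6-31G(d), 32.1 kcal/mol at M06-2X/def2-TZVP and 28.7 kcal/mol at ωB97M-V/def2-TZVP. Read as a shift, from B3LYP-D3(BJ)/def2-SVP to B3LYP/6-31G(d)//B3LYP-D3(BJ)/def2-SVP the barrier, counted from the separated molecules, rises by 2.9 kcal/mol; both barriers are in electronic energy in the gas phase. In the same comparison, from B3LYP-D3(BJ)/def2-SVP to M06-2X/def2-TZVP//B3LYP-D3(BJ)/def2-SVP the barrier, counted from the separated molecules, rises by 8.9 kcal/mol; both barriers are in electronic energy in the gas phase.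

Continuum models come last. Going from the gas phase to a conductor-like polarizable continuum model of acetonitrile at B3LYP-D3(BJ)/def2-SVP, in electronic energy, raises the barrier, counted from the separated molecules, by 1.8 kcal/mol, while going from the gas phase to the SMD (solvation model based on density) continuum model of acetonitrile at B3LYP-D3(BJ)/def2-SVP, in electronic energy, moves the barrier, counted from the separated molecules, by 0.7 kcal/mol: the two values count as about the same. In the same way, going from the gas phase to a conductor-like polarizable continuum model of toluene at B3LYP-D3(BJ)/def2-SVP, in electronic energy, raises the barrier, counted from the separated molecules, by 1.1 kcal/mol, and going from the gas phase to the SMD (solvation model based on density) continuum model of toluene at B3LYP-D3(BJ)/def2-SVP, in electronic energy, moves the barrier, counted from the separated molecules, by 0.1 kcal/mol: the two values count as about the same.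

The path ends with a -44.2 kcal/mol reaction energy between the minima at the two ends of the path, in electronic energy at ωB97M-V/def2-TZVP//B3LYP-D3(BJ)/def2-SVP in the gas phase. The geometry's own method gives a -42.8 kcal/mol reaction energy between the minima at the two ends of the path, in electronic energy at B3LYP-D3(BJ)/def2-SVP in the gas phase. The separated molecules show a -46.6 kcal/mol reaction energy between the separate, relaxed molecules of the two sides, in electronic energy at ωB97M-V/def2-TZVP//B3LYP-D3(BJ)/def2-SVP in the gas phase. The blind forecast of -28.0 kcal/mol for the reaction energy in electronic energy between the separate, relaxed molecules of the two sides at ωB97M-V/def2-TZVP//B3LYP-D3(BJ)/def2-SVP in the gas phase proved 18.6 kcal/mol too high.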